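Start with what sits where. The azide `N#CC[N:6]=[N+:7]=[N-:3]` has a cyanomethyl group on N6, the nitrogen at its substituted end. A methylene carbon stands between N6 and the cyano group. N7 is the middle nitrogen and carries the formal positive charge, while N3 at the far end carries the formal negative charge and has no substituent. The alkene `[CH2:4]=[C:1](C)C` has two methyl groups on C1 and two hydrogens on C4. Neither end of the azide matches either end of the alkene by symmetry, so there is a fork: which end goes to which?

Two rings of five atoms can close. In `N#CC[N:6]=[N+:7]=[N-:3].C[C:1](C)=[CH2:4]>>C[C:1]1(C)[N:6](CC#N)[N:7]=[N:3][CH2:4]1`, the substituted carbon at substituted nitrogen path, N6-C1 forms and N3-C4 forms. The product `C[C:1]1(C)[CH2:4][N:3]=[N:7][N:6]1CC#N` has the dimethyl carbon C1 bonded directly to N6, which still holds the cyanomethyl group. In `N#CC[N:6]=[N+:7]=[N-:3].C[C:1](C)=[CH2:4]>>C[C:1]1(C)[N:3]=[N:7][N:6](CC#N)[CH2:4]1`, the substituted carbon at terminal nitrogen path, N6-C4 forms and N3-C1 forms. The product `C[C:1]1(C)[CH2:4][N:6](CC#N)[N:7]=[N:3]1` has the methylene carbon C4 on N6 and the dimethyl carbon C1 on N3. Each path turns the carbon-carbon double bond into a single bond, and N6-N7 drops to a single bond in each.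

What would one expect from the structures alone? The forecaster reasoned that the cyano group would pull electron density out of the azide and lower its empty orbital. The filled orbital of the alkene was expected to be concentrated on C4. The forecaster expected that the largest coefficient of the azide's empty orbital would sit on N3. Pairing N3 with C4 and N6 with C1 should then give the best orbital match. Positive character should build on C1 in that pairing, where the two methyl groups would stabilize it. The rival pairing would put that positive charge on an unsubstituted carbon. The forecaster expected that the substituted carbon at substituted nitrogen path would have the lower barrier.

The level is ωB97M-V/def2-TZVP//B3LYP-D3(BJ)/def2-SVP in the gas phase and the energies are given in electronic energy, unless something else is named; a barrier is counted from the separated molecules. The blind forecast that the substituted carbon at substituted nitrogen path would have the lower barrier does not hold: the barrier in electronic energy above the separated molecules at ωB97M-V/def2-TZVP//B3LYP-D3(BJ)/def2-SVP in the gas phase on the substituted carbon at substituted nitrogen path, 18.9 kcal/mol, and that on the substituted carbon at terminal nitrogen path, 19.4 kcal/mol, are about the same.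

Now to the transition states themselves. In each path the reacting atoms form a ring of five atoms. By bond order is meant the Wiberg bond order in the IAO basis, by charge the IAO charge, at B3LYP-D3(BJ)/def2-SVP. Take the two new bonds on the way to `C[C:1]1(C)[CH2:4][N:3]=[N:7][N:6]1CC#N`: N6-C1 has covered 28% of the way to its product bond order at the transition state of the substituted carbon at substituted nitrogen path, and N3-C4 has covered 38% of the way to its product bond order. For `C[C:1]1(C)[CH2:4][N:6](CC#N)[N:7]=[N:3]1` the new bonds carry other labels: N6-C4 has covered 32% of the way to its product bond order at the transition state of the substituted carbon at terminal nitrogen path, and N3-C1 has covered 33% of the way to its product bond order. As for where these saddle points sit along the way, the transition state is early in both paths.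

Set the two barriers side by side. The barrier in electronic energy above the separated molecules at ωB97M-V/def2-TZVP//B3LYP-D3(BJ)/def2-SVP in the gas phase of the substituted carbon at terminal nitrogen path and that of the substituted carbon at substituted nitrogen path lie 0.5 kcal/mol apart, which counts as about the same. For the verdict between the two, the substituted carbon at substituted nitrogen path and the substituted carbon at terminal nitrogen path lie too close to name a winner.

What do the atoms look like at the two saddle points? Each path joins N6 and N3 to different carbons, so the charges are worth a look atom by atom. At N6, the charge on N6 at the transition state of the substituted carbon at terminal nitrogen path, -0.22 e, is more positive than that at the transition state of the substituted carbon at substituted nitrogen path, -0.25 e. For N3, the charge on N3 at the transition state of the substituted carbon at substituted nitrogen path, -0.14 e, and that at the transition state of the substituted carbon at terminal nitrogen path, -0.15 e, are about the same. Now the alkene carbons, which the calculation describes with C1 with a charge of 0.09 e at the transition state of the substituted carbon at substituted nitrogen path and C4 with a charge of -0.30 e. The rival saddle point has C1 with a charge of 0.04 e at the transition state of the substituted carbon at terminal nitrogen path and C4 with a charge of -0.26 e.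

Then the two rings as products, `CC1(C)CN=NN1CC#N` and `CC1(C)CN(CC#N)N=N1`: the reaction energy in electronic energy between the separate, relaxed molecules of the two sides at ωB97M-V/def2-TZVP//B3LYP-D3(BJ)/def2-SVP in the gas phase on the substituted carbon at substituted nitrogen path, -32.7 kcal/mol, is higher than that on the substituted carbon at terminal nitrogen path, -35.1 kcal/mol.

Back to the saddle points for a closing note: the barrier in electronic energy above the separated molecules at B3LYP-D3(BJ)/def2-SVP in the gas phase on the substituted carbon at substituted nitrogen path, 12.2 kcal/mol, and that on the substituted carbon at terminal nitrogen path, 13.2 kcal/mol, are about the same.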